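The forecaster thought at once of the ring carbonyl carbon and of the two ring neighbours that hold it. The step as drawn is `N#CC[C:7]1=[C:1](C(F)(F)F)[CH2:8][C:9](=[O:3])[CH2:5]1>>N#CC[C:7]([C:1](C(F)(F)F)=[CH2:8])=[CH2:5].[C-:9]#[O+:3]`. As drawn, from left to right, this step is a cheletropic loss of carbon monoxide from a cyclic ketone to a diene. Read off the drawing, the ring has five atoms, C7, C1, C8, C9 and C5, with the carbonyl oxygen O3 on C9, the trifluoromethyl group on C1 and the cyanomethyl group on C7. C8-C9 and C5-C9 break, so C9 leaves with O3 as carbon monoxide. C8-C1 rises to a double bond, C7-C5 rises to a double bond, C9-O3 rises to a triple bond, and C1-C7 drops to a single bond. The product is a diene with two methylene ends, C8 and C5, and the cyanomethyl group stays on C7.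

The forecaster reasoned that the step would be demanding, because two strong single bonds would have to loosen before the diene conjugation and the strong triple bond of carbon monoxide could pay back. The two substituents were thought to leave the mechanism unchanged and to bias its symmetry. The forecaster argued that the trifluoromethyl group would draw density strongly from the developing double bond between C8 and C1, and that the end near C8 would be a poorer partner for early pi formation. The cyanomethyl group was thought to act more weakly on the C7-C5 side, as a mild withdrawing group one atom removed. The forecaster expected only a slight effect of either group on the barrier, since neither was judged strongly conjugating. Both breaking bonds should stretch beyond a normal single bond, and C5-C9 should be the longer of the two. The forecaster pictured a transition state about midway along the coordinate.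

The saddle point of this path carries a single imaginary frequency of 492i cm-1, and the path has a single stage. Beginning on the C8 side of the ring, the optimised reactant has C8-C9 at 1.53 Å at the reactant end of the path. The calculation then has C8-C9 at 2.08 Å at the transition state; the forecast of 2.16 Å for C8-C9 is 0.08 Å longer than the calculated value and counts as a hit. On the C5 side the optimised reactant has C5-C9 at 1.53 Å at the reactant end of the path. Its partner value is C5-C9 at 2.16 Å at the transition state; the forecast of 2.28 Å for C5-C9 is 0.12 Å longer than the calculated value and counts as a hit. C5-C9 at the transition state, 2.16 Å, is longer than C8-C9, 2.08 Å. The motion over the saddle point divides between the two ends: of the stretching of the two breaking bonds in the imaginary mode, C8-C9 makes up 55%.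

For what comes next, by bond order is meant the Wiberg bond order in the IAO basis, by charge the IAO charge, at B3LYP-D3(BJ)/def2-SVP. Around C9, the bond order of C8-C9 at the transition state, 0.43, and that of C5-C9, 0.38, are about the same. The carbon framework of the diene shows a bond order of 1.39 for C8-C1 at the transition state, a bond order of 1.44 for C7-C5 and a bond order of 1.35 for C1-C7. The departing unit has a bond order of 2.29 for C9-O3. The carbonyl carbon appears as C9 with a charge of 0.40 e at the reactant end of the path and as C9 with a charge of 0.23 e at the transition state. Charges also move on the ring ends, with C8 with a charge of -0.31 e at the reactant end of the path and C8 with a charge of -0.25 e at the transition state. The other end has C5 with a charge of -0.31 e at the reactant end of the path and C5 with a charge of -0.27 e at the transition state.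

How far have the breaking bonds come? C8-C9 has covered 55% of the way to its product bond order, and C5-C9 has covered 60% of the way to its product bond order. The two breaking bonds have made 58% of their change in bond order on average, with a synchronicity of 0.96 at the transition state. At the transition state, C5-C9 and C8-C9 are about equally far along. Placed on the path as a whole, the blind forecast that the transition state would be central holds: this is a central transition state.

Energies enter only now, and the level is ωB97M-V/def2-TZVP//B3LYP-D3(BJ)/def2-SVP in the gas phase and the energies are given in electronic energy, unless something else is named; a barrier is counted from the minimum at the reactant end of the path. The overall balance of the step is a reaction energy in electronic energy between the minima at the two ends of the path at ωB97M-V/def2-TZVP//B3LYP-D3(BJ)/def2-SVP in the gas phase that comes to 23.7 kcal/mol. The continuum treatments of the medium form a separate question. Going from the gas phase to a conductor-like polarizable continuum model of toluene at B3LYP-D3(BJ)/def2-SVP, in electronic energy, raises the barrier, counted from the reactant at its lowest located minimum, by 1.6 kcal/mol, and going from the gas phase to a conductor-like polarizable continuum model of acetonitrile at B3LYP-D3(BJ)/def2-SVP, in electronic energy, raises the barrier, counted from the reactant at its lowest located minimum, by 3.0 kcal/mol. For the height of the climb itself, on the geometries optimised at B3LYP-D3(BJ)/def2-SVP, the saddle point's and those of the minima on both sides, the barrier in electronic energy above the minimum at the reactant end of the path in the gas phase comes to 53.6 kcal/mol at B3LYP-D3(BJ)/def2-SVP, 52.0 kcal/mol at B3LYP-D3(BJ)/6-31G(d), 50.5 kcal/mol at B3LYP-D3(BJ)/def2-TZVP, 58.5 kcal/mol at ωB97X-D/def2-TZVP and 55.3 kcal/mol at ωB97M-V/def2-TZVP. The blind forecast of 47.0 kcal/mol for the barrier in electronic energy above the minimum at the reactant end of the path at ωB97M-V/def2-TZVP//B3LYP-D3(BJ)/def2-SVP in the gas phase lies 8.3 kcal/mol under the calculated value.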